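`Clc1ccc([N+:8]([CH-:1][CH:7]=[CH2:6])=[CH2:4])cc1`

A para-chlorophenyl group sits on N8, the nitrogen with a formal positive charge, in the reactant of `Clc1ccc([N+:8]([CH-:1][CH:7]=[CH2:6])=[CH2:4])cc1>>Clc1ccc([N:8]2[CH:1]=[CH:7][CH2:6][CH2:4]2)cc1`. Two further carbons are bonded to N8 in that reactant: a methylene end, C4, joined by a double bond, and C1, which has one hydrogen and a formal negative charge, joined by a single bond. C1 carries a vinyl group, whose inner carbon C7 has one hydrogen and whose outer carbon C6 is a second methylene end. As drawn, from left to right, this step is a 1,5-electrocyclisation of a C-vinyl azomethine ylide. The product is neutral, with a formal charge on none of its atoms. It contains a five-membered ring made of one nitrogen and four carbon atoms. The new bond is C4-C6, which joins the two methylene ends and closes the ring, whose atoms in order are N8, C1, C7, C6 and C4. The drawing shows no bond that breaks outright. N8-C4 drops to a single bond, and C7-C6 drops to a single bond. C1-C7 rises to a double bond, the one double bond of the new ring. The comparison is of electronic energies in the gas phase; both levels are run on one set of geometries, from B3LYP-D3(BJ)/def2-SVP; reaction energies are differences between the reactant and the product, each at its lowest located minimum. The reaction energy of this step is -42.9 kcal/mol at B3LYP-D3(BJ)/def2-SVP, -39.9 kcal/mol at B3LYP-D3(BJ)/def2-TZVP, a shift of +3.0 kcal/mol. For this class (124 counted steps), the shift has its median at +2.9 kcal/mol; +2.3 kcal/mol to +3.9 kcal/mol holds eight of ten; among those counted, this step lies inside that span. With a further step of this class in hand, add 2.9 kcal/mol to its reaction energy at B3LYP-D3(BJ)/def2-SVP to estimate the one at B3LYP-D3(BJ)/def2-TZVP, allowing 1.0 kcal/mol, that span's farthest reach from its median; such a margin covers the move from one level to the other and says nothing of the error left at the second. On this step: -42.9 kcal/mol plus 2.9 kcal/mol gives -40.0 kcal/mol, against -39.9 kcal/mol at B3LYP-D3(BJ)/def2-TZVP, 0.1 kcal/mol away, inside the margin.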